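`CO[C:5]([CH:9]=[CH2:7])=[CH2:4].C[N:6]=[O:8]>>CO[C:5]1=[CH:9][CH2:7][O:8][N:6](C)[CH2:4]1`

`C1CC1[C:5]([CH:9]=[CH2:7])=[CH2:4].C[N:6]=[O:8]>>C[N:6]1[CH2:4][C:5](C2CC2)=[CH:9][CH2:7][O:8]1`

The two reactions shown share their class: either one, taken from left to right as drawn, is a hetero-Diels-Alder reaction of a diene with a heterodienophile.

In both the methoxy member and the cyclopropyl member, the left-hand side holds two molecules, and one of them is the same: `C[N:6]=[O:8]`, with a double bond between N6 and O8 and a methyl group on N6. The other molecule has a chain of four carbons, C4, C5, C9 and C7, in which the double bonds C4-C5 and C9-C7 are linked by the single bond C5-C9. The right-hand side of each reaction is one molecule, containing a ring of six atoms in the sequence C4, C5, C9, C7, O8, N6. This ring has two bonds that the left-hand side lacks: C4-N6 and C7-O8. C4-C5, C9-C7 and N6-O8 each drop to a single bond, and C5-C9 rises to a double bond. The one group that is changed stands on C5: a methoxy group, bound through its oxygen, in the methoxy member, and a cyclopropyl group, bound through one carbon of its three-membered ring, in the cyclopropyl member. On each side of both reactions this group sits directly on C5, an atom whose bonds change.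

Lower means further towards the negative; at 1.0 kcal/mol or less apart, two reaction energies are too close to call; neither kind of energy has structures of its own: structures and harmonic frequencies are those of B3LYP-D3(BJ)/def2-SVP; a reaction energy is, for both members, the difference between the separate, relaxed molecules of the two sides, left-hand side subtracted from right-hand side; the level B3LYP-D3(BJ)/def2-SVP and the gas phase are common to the four reaction energies; each free energy is that of ideal gases at 1 atm and 298.15 K; a product that is one molecule has less free motion than the two reactants had, and only the free energy counts that loss of entropy.

The methoxy member's reaction energy in electronic energy amounts to -36.5 kcal/mol, the cyclopropyl member's to -37.5 kcal/mol: too close to call, the difference being 1.0 kcal/mol.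

The reaction energies in free energy are -17.4 kcal/mol (the methoxy member) and -18.7 kcal/mol (the cyclopropyl member): the cyclopropyl member is lower in reaction energy by 1.3 kcal/mol.

On paper, the cyclopropyl member's reaction forwards and the methoxy member's backwards add up to an exchange, whose energy is the cyclopropyl member's reaction energy less the methoxy member's.

As the kind of energy changes, the methoxy member's reaction energy shifts by +19.1 kcal/mol, the cyclopropyl member's by +18.8 kcal/mol; the difference reads -1.0 kcal/mol in electronic energy and -1.3 kcal/mol in free energy and so changes by 0.3 kcal/mol.

The count for this class covers 479 pairs built from 470 reactions: the median shift of a reaction energy is 18.9 kcal/mol in size, the median change of a difference 0.3 kcal/mol; eight in ten differences change by 0.7 kcal/mol or less; 337 pairs can be ranked in electronic energy, and in free energy the ranking is unchanged in 317, reversed in none and lost, as too close, in 20; the pairs counted for the class include this pair.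

Given a further pair from this class, the difference in electronic energy is kept as the estimate in free energy, with 0.7 kcal/mol either way covering eight cases out of ten; the ranking is kept in 317 of 337 ranked pairs; one reaction energy alone shifts by 18.9 kcal/mol in the median, at least double the 0.3 kcal/mol of a difference; the 0.7 kcal/mol reflects how the differences scatter, not how accurate the harmonic treatment is.

This pair's own difference changes by 0.3 kcal/mol between the two settings, within the rule's 0.7 kcal/mol; in electronic energy no lower member can be named, while in free energy the cyclopropyl member lies lower.

How often such an estimate holds was counted on some computed cases of the class; for further cases it may hold less often.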